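`C[c:7]1[c:8](N)[c:1](=O)[c:4]1=O`

Look at the drawn structures before anything else. Both members are four-membered rings made of C1, C4, C7 and C8. C1 and C4 each carry a carbonyl oxygen, and C8 carries an amino group in both. Here is the methyl member, `C[c:7]1[c:8](N)[c:1](=O)[c:4]1=O`, and here the amino member, `N[c:7]1[c:8](N)[c:1](=O)[c:4]1=O`. What is changed? Only the group on C7. Where does C7 sit? It is bonded directly to C4, and C4 is one end of the bond C1-C4, which breaks. The ring opens to a chain with two cumulated carbonyl ends, as in `C[c:7]1[c:8](N)[c:1](=O)[c:4]1=O>>C[C:7]([C:8](N)=[C:1]=O)=[C:4]=O`.

What would you say with the structures alone in front of you? The forecaster reasoned that an amino group on C7 would push electron density through C4 into the neighbouring carbonyl oxygen, but it mistook the route, which runs through C8 into the carbonyl oxygen on C1. It reasoned that this delocalisation, shared with the second amino group on C8, would stabilise the closed ring and should be lost as C1-C4 stretches. The forecaster argued that a donor group on the emerging cumulated arm at C4 would be unfavourable, while a methyl group would be tolerated there. The forecaster expected the methyl member to have the lower barrier, and it expected the gap to reflect a group attached right at the reacting framework.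

A word on conventions: what follows is electronic energy at ωB97M-V/def2-TZVP on geometries from B3LYP-D3(BJ)/def2-SVP in the gas phase wherever nothing else is named, with each barrier counted from the minimum at the reactant end of the path. On the ordering, the blind forecast that the methyl member would have the lower barrier holds: the barrier in electronic energy above the minimum at the reactant end of the path at ωB97M-V/def2-TZVP//B3LYP-D3(BJ)/def2-SVP in the gas phase for the methyl member, 42.5 kcal/mol, is lower than that for the amino member, 46.7 kcal/mol. As for the size of the difference, the blind forecast of 5.0 kcal/mol for the gap by which the methyl member would lie below the other, both barriers taken in electronic energy above the minimum at the reactant end of the path at ωB97M-V/def2-TZVP//B3LYP-D3(BJ)/def2-SVP in the gas phase, came out 0.8 kcal/mol too large, which counts as a hit. Stated from one member to the other, the barrier in electronic energy above the minimum at the reactant end of the path at ωB97M-V/def2-TZVP//B3LYP-D3(BJ)/def2-SVP in the gas phase of the amino member lies 4.2 kcal/mol above that of the methyl member.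

Now go to the transition states, where the reacting atoms form a ring of four atoms. You need to know what the quantities mean: the bond orders are of Wiberg's kind, in the IAO basis and the charges are IAO charges, at B3LYP-D3(BJ)/def2-SVP. Which bond do you ask about at once? C1-C4, with C4 next to the changed group. In the calculation the share of its change in bond order that C1-C4 has made at the transition state of the methyl member, 75%, is smaller than that at the transition state of the amino member, 82%. On position along the path, the transition state is late in both members. Where does each step end? The computed end points say that the reaction energy in electronic energy between the minima at the two ends of the path at ωB97M-V/def2-TZVP//B3LYP-D3(BJ)/def2-SVP in the gas phase for the amino member, 34.5 kcal/mol, is higher than that for the methyl member, 27.0 kcal/mol.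

Next come the charges on the two carbonyl carbons. Take C4, the neighbour of C7: the charge on C4 at the transition state of the methyl member, 0.34 e, is more positive than that at the transition state of the amino member, 0.30 e. Then take C1, at the other end of the bond: the charge on C1 at the transition state of the methyl member, 0.26 e, is more negative than that at the transition state of the amino member, 0.31 e. Which charge on C1 goes with the lower barrier in this pair? In this pair the lower barrier in electronic energy above the minimum at the reactant end of the path at ωB97M-V/def2-TZVP//B3LYP-D3(BJ)/def2-SVP in the gas phase goes with the less positive charge on C1 at the transition state.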